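How far can one get with this step from the structures alone, and what does the calculation say to each guess?

On seeing the structures the forecaster thought of one molecule as a four-atom unit and of the other as a two-atom unit. Let us put those structures on the table: `Br[C:4](=[CH2:1])[CH:9]=[O:8].C/[CH:6]=[CH:7]/Sc1ccccc1>>C[C@@H:6]1[CH2:1][C:4](Br)=[CH:9][O:8][C@H:7]1Sc1ccccc1`. As drawn, from left to right, this step is a hetero-Diels-Alder reaction of a heterodiene with an alkene. The donor group on the alkene sits under the heterodiene's two inner atoms, and the group on the alkene's other carbon points away from them. To keep the names straight, partner A is `[CH2:1]=[C:4](Br)[CH:9]=[O:8]`, which bears C1, C4, O8 and C9, and partner B is `C/[CH:6]=[CH:7]/Sc1ccccc1`, which bears C6 and C7.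

Now read the drawing slowly. Two bonds form, C1-C6 and O8-C7, and the drawn product holds a ring of six atoms: C1, C4, C9, O8, C7 and C6. C4-C9 rises to a double bond, and C1-C4, C9-O8 and C6-C7 each drop to a single bond.

Next comes the forecaster's chain of thought, which is worth following link by link. The forecaster reasoned that the carbonyl oxygen and the bromine would make partner A poor in electrons. It reasoned that the sulfur on C7 would push electron density into the alkene and concentrate it on C6. The forecaster expected C6 to attack C1, and it expected the oxygen to capture C7 afterwards. The forecaster judged that this polarity would force strong asynchrony. It expected the sulfur lone pairs to support the positive charge building at C7. The forecaster expected the push from sulfur and the pull of the carbonyl to cooperate in keeping the barrier down. The carbon-oxygen bond should stay considerably longer than the forming carbon-carbon bond at the saddle point. The forecaster expected the transition state to lie on the early side of the path, with the carbon-oxygen bond still weakly established.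

Now we leave the forecast and open the calculation, with energies to begin. What follows is electronic energy at ωB97M-V/def2-TZVP on geometries from B3LYP-D3(BJ)/def2-SVP in the gas phase, with each barrier counted from the complex of the two partners, wherever nothing else is named. One barrier to note on the way is a barrier of 6.6 kcal/mol in electronic energy above the separated molecules at B3LYP-D3(BJ)/def2-SVP in the gas phase. The climb from the complex comes out as a barrier of 20.4 kcal/mol in electronic energy above the complex of the two partners at ωB97M-V/def2-TZVP//B3LYP-D3(BJ)/def2-SVP in the gas phase. The blind forecast of 16.0 kcal/mol for the barrier in electronic energy above the complex of the two partners at ωB97M-V/def2-TZVP//B3LYP-D3(BJ)/def2-SVP in the gas phase proved 4.4 kcal/mol too low. Past the saddle point stands a reaction energy that comes to -25.8 kcal/mol in electronic energy between the minima at the two ends of the path at ωB97M-V/def2-TZVP//B3LYP-D3(BJ)/def2-SVP in the gas phase.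

What goes into that climb? Each partner has to change shape, and the electronic distortion energy of partner A at B3LYP-D3(BJ)/def2-SVP in the gas phase, 16.2 kcal/mol, and that of partner B, 15.7 kcal/mol, are about the same. Set against this cost is an electronic interaction energy of -25.2 kcal/mol between the two distorted partners at the transition state at B3LYP-D3(BJ)/def2-SVP in the gas phase. On the orbitals, the gap from the HOMO of partner A to the LUMO of partner B at B3LYP-D3(BJ)/def2-SVP, 7.0 eV, is larger than the gap from the HOMO of partner B to the LUMO of partner A at B3LYP-D3(BJ)/def2-SVP, 3.3 eV.

Take the saddle point itself now, bond by bond, and begin with the carbon-carbon bond that joins the two partners. It is a true saddle, with a single imaginary frequency of 357i cm-1. The optimised structure has C1-C6 at 1.87 Å at the transition state. The forecast of 2.05 Å for C1-C6 proved 0.18 Å too long. For scale, the finished ring has C1-C6 at 1.54 Å at the product end of the path.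

The carbon-oxygen bond comes in the same way. The same saddle point has O8-C7 at 2.86 Å at the transition state. The forecast of 2.65 Å for O8-C7 proved 0.21 Å too short. For scale again, the finished ring has O8-C7 at 1.43 Å at the product end of the path.

Lengths are easy to picture, but bond orders let us measure the distance travelled. By bond order is meant the Wiberg bond order in the IAO basis, by charge the IAO charge, at B3LYP-D3(BJ)/def2-SVP. The two new bonds stand at a C1-C6 bond order of 0.58 at the transition state and an O8-C7 bond order of 0.09. Inside partner A the saddle point carries a C4-C9 bond order of 1.26, a C1-C4 bond order of 1.33 and a C9-O8 bond order of 1.60. The alkene of partner B carries a C6-C7 bond order of 1.36. Electrons have moved as well: partner B has given up 0.32 e of charge at the transition state, and partner A has taken up 0.32 e of charge at the transition state.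

That leaves the position of the saddle point on the path. C1-C6 has covered 58% of the way to its product bond order at the transition state, and O8-C7 has covered 10% of the way to its product bond order. On average the two forming bonds stand at 34% of their change in bond order. The blind forecast that the transition state would be early holds: the transition state is early.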